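`[H]/[N:8]=[C:7](\C)N(C)O.O[CH2:3][CH3:6]`

In the amidine, C7 bears a methyl group and a nitrogen that carries a methyl and a hydroxyl group, and N8 bears one hydrogen; in ethanol, C3 bears the hydroxyl group and two hydrogens, H3 among them, and C6 is the methyl carbon, with H6 among its three hydrogens: `[H]/[N:8]=[C:7](\C)N(C)O.O[CH2:3][CH3:6]>>O[CH:3]=[CH2:6].CN(O)[CH:7](C)[NH2:8]`. The steps of one class all share one pattern of changing bonds between the same elements; in this step a carbon-hydrogen bond forms, a hydrogen-nitrogen bond forms, two carbon-hydrogen bonds break, a carbon-carbon single bond becomes a double bond and a carbon-nitrogen double bond becomes a single bond; the members are steps that start from two molecules, taken from a public data set and computed anew. The sorting looks at the changing bonds and at which of them share an atom, at nothing beyond in the molecules; the members hold up to 9 non-hydrogen atoms. The step takes one hydrogen from each of the two neighbouring carbons of ethanol and delivers the pair to the adjacent carbon and nitrogen of the amidine. C3-H3 breaks and H3-C7 forms, which places H3 on the amidine carbon. C6-H6 breaks and H6-N8 forms, which places H6 on the amidine nitrogen. At the saddle point, C3, C6, H6, N8, C7 and H3 form a ring of six atoms. C3-C6 rises to a double bond, and C7-N8 drops to a single bond. The products are ethenol, with one hydrogen on C3 and two on C6, and the former amidine, in which C7 is a saturated carbon and N8 is an amino nitrogen bearing two hydrogens. Geometries from B3LYP-D3(BJ)/def2-SVP; on them electronic energies in the gas phase, barriers from the separated molecules. This step's barrier reads 57.1 kcal/mol at B3LYP/def2-SVP and 50.5 kcal/mol at B3LYP-D3(BJ)/def2-SVP, a move by -6.6 kcal/mol. Over 54 steps of the class, computed alike, that change has a median of -5.8 kcal/mol; its middle eight tenths run from -6.6 kcal/mol to -4.8 kcal/mol: this step lies at the lower edge of that span. An estimate for a next step of the class computed alike: its barrier at B3LYP/def2-SVP and the class's median on top, 1.0 kcal/mol either way, for the barrier at B3LYP-D3(BJ)/def2-SVP; eight of ten or more of the counted steps bear that out. If nothing is added, this step's barrier at B3LYP/def2-SVP is 6.6 kcal/mol off the one at B3LYP-D3(BJ)/def2-SVP; once the median is added the distance is 0.8 kcal/mol (the sum: 51.3 kcal/mol): within the allowance. This step is one of the 54 steps counted.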